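A forecaster working blind had the structures and the bonds that change, and no number of the calculation. The reaction as drawn is `C(OCC)(c1c(C(C)C)oc2c1cc(SCCC)c[n:7]2)=O.Fc1ccc([CH2:1][Br:9])cc1>>O(C(=O)c1c(C(C)C)oc2[n+:7](cc(SCCC)cc12)[CH2:1]c1ccc(cc1)F)CC.[Br-:9]`. What happens here is a halide displacement at carbon by the ring nitrogen of a pyridine-type heteroarene. The substrate is a fused ring system that bears an ester group, an isopropyl group and a propylsulfanyl group, and its ring nitrogen N7 carries no substituent. In the fluorobenzyl bromide, C1 is the methylene carbon that bears Br9. In the product, N7 is bonded to C1 and carries a formal positive charge, while Br9 stands apart as bromide. N7-C1 forms and C1-Br9 breaks.

The forecaster reasoned that the lone pair of N7 would attack C1 from the back as bromide left. It argued that two neutral partners giving a cation and an anion would pay for that separation through electrostatics alone. The forecaster reasoned that this cost would raise the barrier. It expected the benzylic ring to lower the barrier by delocalising into a nearly planar C1. The para fluorine should have little net effect. The forecaster judged N7 a rather modest nucleophile. It reasoned that the neighbouring furan oxygen and the ester group would reduce the electron density at N7. The forecaster assumed that weak contacts between the partners would be partly lost at the saddle point, and that this loss would add to the barrier. For the geometry, the forecaster expected a considerably stretched C1-Br9 bond and an N7-C1 bond longer than its final value. It reasoned that the benzylic centre would make the transition state somewhat looser, and that both lengths should lean slightly long.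

A neural network potential named OrbMol v2 produced the geometries and energies. The scale is gas-phase electronic energy, from the complex of both partners, save where noted. For this step the calculation arrives at a barrier of 37.4 kcal/mol. The blind forecast of 25.0 kcal/mol for the barrier lies 12.4 kcal/mol under the calculated value. The path was traced from a single starting conformer.

GFN2-xTB yielded charges and Wiberg bond orders. The substrate has given up charge at the saddle point, and the fluorobenzyl bromide has taken up charge at the saddle point. The saddle point carries an N7-C1 bond order of 0.39 at the saddle and a C1-Br9 bond order of 0.40. The bond to nitrogen appears with an N7-C1 separation of 1.50 Å at the end of the path and N7-C1 measuring 1.90 Å at the saddle point. The forecast of 2.03 Å for N7-C1 is 0.13 Å longer than the calculated value. For the leaving bromide, the optimised structures have C1-Br9 of length 1.97 Å at the path's start and C1-Br9 measuring 2.65 Å at the saddle point. The forecast of 2.52 Å for C1-Br9 is 0.13 Å shorter than the calculated value. The potential was trained to match ωB97M-V in def2-TZVPD.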